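`[H]/N=[C:6](/C)[NH2:2].N/[CH:4]=[CH:7]\N`

Two bonds have to be made in this case, C6-C4 and N2-C7, and one has to be given up, C6-N2. The reaction as drawn is `[H]/N=[C:6](/C)[NH2:2].N/[CH:4]=[CH:7]\N>>[H]/N=[C:6](/C)[C@@H:4](N)[CH:7](N)[NH2:2]`. The first partner, `[H]/N=[C:6](/C)[NH2:2]`, is an amidine in which C6 carries a methyl group, an imine nitrogen and the amino nitrogen N2. The second partner, `N/[CH:4]=[CH:7]\N`, is an alkene whose two carbons, C4 and C7, each bear an amino group. In the product `[H]/N=[C:6](/C)[C@@H:4](N)[CH:7](N)[NH2:2]` the atom C6 is attached to C4, and N2 has moved to C7, so that C7 now holds two amino groups. C7-C4, drawn double in the alkene, drops to a single bond. In effect the alkene is inserted between C6 and N2. The four reacting atoms C6, C4, C7 and N2 form a ring of four atoms at the transition state.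

The drawn structures leave several matters open. Do the two new bonds form side by side, or one after the other? How does the breaking of C6-N2 relate to the making of C6-C4? Where on the path does the transition state lie, and how high is it?

Two conventions are needed for what comes next. Throughout, by bond order is meant the Wiberg bond order in the IAO basis. As for the energies, energies are given in electronic energy at B3LYP-D3(BJ)/def2-SVP in the gas phase, unless something else is named, and a barrier is counted from the complex of the two partners.

The path is followed from the reactant end, and the thing to look at is the pair of contacts between the two partners, set beside the amidine bond that must eventually go. In the calculation, 26% into the stretch of the path in which the bonds change, the electronic energy at B3LYP-D3(BJ)/def2-SVP in the gas phase stands at 40.0 kcal/mol above the complex of the two partners; C6-C4 is 2.07 Å long (bond order 0.29), N2-C7 is 2.44 Å long (0.03), C6-N2 is 1.46 Å long (0.98).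

The next place to inspect is the top of the profile, with the same three bonds in view. Here the question is how each of the two new contacts stands, and what has become of the link between C6 and N2. The computed path shows that 55% into that stretch the energy stands at 56.1 kcal/mol; C6-C4 is 1.68 Å long (bond order 0.75), N2-C7 is 1.99 Å long (0.43), C6-N2 is 1.57 Å long (0.81).

This point is the saddle point itself: the transition state lies at 55% of the stretch of the path in which the bonds change. On the question of sequence between the two new bonds, along the path C6-C4 changes before N2-C7. For the bond that has to be given up, along the path C6-N2 lags behind C6-C4. The relation between N2-C7 and C6-N2 is left open here.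

There remains the height of the profile. The optimised structures yield a barrier of 56.1 kcal/mol in electronic energy above the complex of the two partners at B3LYP-D3(BJ)/def2-SVP in the gas phase. A single-point evaluation on the same geometries returns a barrier of 54.9 kcal/mol in electronic energy above the complex of the two partners at ωB97M-V/def2-TZVP//B3LYP-D3(BJ)/def2-SVP in the gas phase.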